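How high is the barrier to turning the amide in each of these molecules? I turn to the drawings. Molecule A is `CCN1C(=O)OCc2cnc(N[C@@H](C)c3ccc(CCC4[CH2:2][N:5]([C:7](=[O:1])[CH:4]=[CH2:3])[CH2:6]4)cc3)nc21`. Molecule B is `O=S(=O)(c1ccc(F)cc1)[C@]1(c2ccc(C(O)(C(F)(F)F)C(F)(F)F)cc2)C[CH2:8][N:11]([C:12](=[O:9])[CH3:13])[CH2:10]1`.

The step, each time, is a turn about the carbon-nitrogen bond in a tertiary amide. I look at the axis first. In both molecules a carbonyl carbon sits on a ring nitrogen, and the other neighbours of that nitrogen are ring methylene carbons. The source of both geometries and energies is OrbMol v2 (a neural network potential). Now the differences at the axis. In molecule A the ring is an azetidine, C2 and C6 both join the same ring carbon, and C7 carries a vinyl group, C4 bonded to C3. In molecule B the ring is a pyrrolidine, and C12 carries the methyl carbon C13. There, C10 sits beside the ring carbon that holds the sulfonyl and aryl groups, while C8 lies a step further off. I picture the acyl group turning on its axis while the ring stays put.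

I take molecule A first. The side of O1 of molecule A is held by C2 at the start and by C6 at the end. At the saddle point both groups on N5 of molecule A lean toward O1, one on each face of the carbonyl plane. At the transition state the dihedral angle O1-C7-N5-C2 of molecule A comes to 56°; it is about -15° at the start and about 145° at the end. C7-N5 of molecule A is 1.36 Å at the start, 1.44 Å at the transition state and 1.36 Å at the end. The angle sum at N5 of molecule A goes from 344° at the start to about 320° in the transition structure and to 346° at the end. The group joined through C4-C7 of molecule A turns as well. The twist about C4-C7 (zero when flat) of molecule A is about 30° at the start, about 5° at the saddle and about 25° at the end. Now I want the energy. The measure is gas-phase electronic energy, from the starting minimum. The calculation finds a saddle point 14.0 kcal/mol above the start for molecule A. One starting conformer of each molecule was followed. The end of molecule A lies 3.6 kcal/mol above the start. I also note a barrier of 10.4 kcal/mol for the way back of molecule A.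

Now I move to molecule B. Its acyl group is a plain acetyl, and I watch the ring atoms instead. The side of O9 of molecule B is held by C10 at the start and by C8 at the end. At the saddle point C10 and C8 of molecule B straddle the carbonyl plane and lean toward O9. The torsion O9-C12-N11-C10 of molecule B reads -59° at the saddle point, against about -15° at the start and about 180° at the end. C12-N11 of molecule B reads 1.45 Å at the transition state, against 1.37 Å at the start and 1.36 Å at the end. The sum of the three bond angles at N11 of molecule B is 353° at the start, about 330° in the transition structure and 360° at the end. C12-O9 of molecule B moves from 1.22 Å through 1.20 Å at the transition state to 1.22 Å. On the same zero I read a barrier of 19.5 kcal/mol for molecule B. Counted from the start, the final form of molecule B is 3.3 kcal/mol higher. I write down a barrier of 16.2 kcal/mol for the way back of molecule B.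

Each molecule has a single computed transition state here, and more may exist. I remind myself where my numbers come from. OrbMol v2 approximates ωB97M-V with def2-TZVPD. I set the pair side by side. Molecule B has the higher barrier, 5.5 kcal/mol above that of molecule A. I glance again at the far ends of the drawings: a fused pyrimidine system on a benzene ring in molecule A, a fluorophenyl sulfone and a trifluoromethyl carbinol in molecule B. The molecules differ in more than the groups next to the axis.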